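Which of the two ways of joining `O=C=C(F)F` and `C#CCC(F)F` has the lower barrier, and what sets their transition states apart?

The two paths start from the same two molecules and differ in which alkyne carbon meets which carbon of the partner. The molecule `O=[C:7]=[C:8](F)F` has C7 as its carbonyl carbon and C8 bearing the two fluorines. The alkyne `FC(F)C[C:6]#[CH:1]` has C1 at its end, carrying the hydrogen, while C6 bears the difluoroethyl group. The substituted carbon to carbonyl carbon path is drawn `O=[C:7]=[C:8](F)F.FC(F)C[C:6]#[CH:1]>>O=[C:7]1[C:8](F)(F)[CH:1]=[C:6]1CC(F)F`. In it, C7-C6 and C8-C1 form. The unsubstituted carbon to carbonyl carbon path is drawn `O=[C:7]=[C:8](F)F.FC(F)C[C:6]#[CH:1]>>O=[C:7]1[C:8](F)(F)[C:6](CC(F)F)=[CH:1]1`. In it, the pairing is crossed: C7-C1 and C8-C6 form. On both paths C8-C7 drops to a single bond, and C1-C6 drops from a triple to a double bond. Each product holds a four-membered ring and keeps its carbonyl group. The products differ in where the difluoroethyl group stands: beside the carbonyl carbon in one, beside the carbon bearing the two fluorines in the other.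

Two questions are open. Which of the two forming bonds has come further on each path? And how high is each barrier?

Take the bonds of the ring closing at C7 and C6. Bond orders are Wiberg bond orders in the IAO basis and charges are IAO charges, at B3LYP-D3(BJ)/def2-SVP. In the calculation, C8-C1 has made 11% of its change in bond order at the transition state of the substituted carbon to carbonyl carbon path, while C7-C6 has made 35% of its change in bond order. Setting these two bonds side by side, C7-C6 is further along than C8-C1 at the transition state of the substituted carbon to carbonyl carbon path.

Now the crossed pairing. The optimised structure on this path has the following progress: C8-C6 has made 9% of its change in bond order at the transition state of the unsubstituted carbon to carbonyl carbon path, while C7-C1 has made 35% of its change in bond order. For this pair of bonds, C7-C1 is further along than C8-C6 at the transition state of the unsubstituted carbon to carbonyl carbon path. As for where the saddle points lie, the transition state is early in both paths.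

How high are the barriers? Here the level is ωB97M-V/def2-TZVP//B3LYP-D3(BJ)/def2-SVP in the gas phase, energies are told in electronic energy and a barrier is measured from the separated molecules, save where something else is named. Between the two transition states, going from the substituted carbon to carbonyl carbon path to the unsubstituted carbon to carbonyl carbon path lowers the barrier in electronic energy above the separated molecules at ωB97M-V/def2-TZVP//B3LYP-D3(BJ)/def2-SVP in the gas phase by 1.2 kcal/mol, from 9.3 kcal/mol to 8.1 kcal/mol. On these barriers, the unsubstituted carbon to carbonyl carbon path is favoured over the substituted carbon to carbonyl carbon path, of the paths computed.

What sets the two transition states apart? Charge is one thing to compare, beginning with the two carbons of the molecule that holds the carbonyl group. At the carbon bearing the fluorines, the charge on C8 at the transition state of the substituted carbon to carbonyl carbon path, 0.39 e, is more positive than that at the transition state of the unsubstituted carbon to carbonyl carbon path, 0.35 e. At the carbonyl carbon, the charge on C7 at the transition state of the substituted carbon to carbonyl carbon path, 0.26 e, and that at the transition state of the unsubstituted carbon to carbonyl carbon path, 0.27 e, are about the same.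

The alkyne carbons carry charge as well. The calculation shows C6 with a charge of 0.02 e at the transition state of the substituted carbon to carbonyl carbon path, beside C1 with a charge of -0.13 e. The other transition state has C1 with a charge of -0.17 e at the transition state of the unsubstituted carbon to carbonyl carbon path, beside C6 with a charge of 0.07 e.

Next come the two products. As for these, the reaction energy in electronic energy between the separate, relaxed molecules of the two sides at ωB97M-V/def2-TZVP//B3LYP-D3(BJ)/def2-SVP in the gas phase on the substituted carbon to carbonyl carbon path, -72.9 kcal/mol, and that on the unsubstituted carbon to carbonyl carbon path, -73.4 kcal/mol, are about the same.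

Last, to set beside the gap given above, the barrier in electronic energy above the separated molecules at B3LYP-D3(BJ)/def2-SVP in the gas phase on the substituted carbon to carbonyl carbon path, 4.7 kcal/mol, is higher than that on the unsubstituted carbon to carbonyl carbon path, 2.6 kcal/mol.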